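Question: for the shift of a methyl group in `C[C:3](=[O:6])N[N:5]([CH3:2])O` to give `CO/C(C)=[NH+]\[N-]O`, how high is the barrier, how long are the two changing bonds at the saddle point, and where along the path does the saddle point lie?

The forecaster thought at once of an internal methyl transfer across a small cycle. The drawn structures say what has to happen. The methyl carbon C2 is bonded to N5, which also bears a hydroxyl group. N5 is joined through the neighbouring nitrogen to the carbonyl carbon C3, and C3 carries O6. In the step C2-N5 breaks and C2-O6 forms. The product is drawn with a positive formal charge on the nitrogen next to C3 and a negative formal charge on N5.

The forecaster reasoned that a methyl carbon passed between two atoms of one short chain could not be attacked cleanly from the back. It reasoned that the oxygen would arrive at an awkward angle and that the hydrogens on the methyl carbon would have to flatten while the carbon was poorly bonded to either partner. In the forecaster's view the carbonyl oxygen would be a weak nucleophile and the nitrogen a poor leaving group. The forecaster concluded that such a shift should be costly. The forecaster argued that the separated charges of the product would find no support from any surroundings and that the step should therefore cost energy. From this the forecaster inferred that the saddle point should look like the product. The bond to nitrogen was expected to be stretched beyond an ordinary breaking bond, and the bond to oxygen was expected to be the shorter of the two.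

Now the calculation, starting with the geometry. In the starting minimum the optimised structure has a C2-N5 distance of 1.45 Å at the reactant end of the path. At the saddle point the forming contact appears as a C2-O6 distance of 1.97 Å at the transition state. The forecast of 1.95 Å for C2-O6 is 0.02 Å shorter than the calculated value and counts as a hit. The breaking bond is found with a C2-N5 distance of 2.34 Å. On this second length, the forecast of 2.10 Å for C2-N5 is 0.24 Å shorter than the calculated value.

The next question is how far the bonding has changed. A word on terms: by bond order is meant the Wiberg bond order in the IAO basis, by charge the IAO charge, at B3LYP-D3(BJ)/def2-SVP. The methyl carbon at the saddle point keeps a bond order of 0.41 for C2-N5 at the transition state and has a bond order of 0.44 for C2-O6. Read as progress, on average the two forming and breaking bonds stand at 54% of their change in bond order. As for the position of the saddle point, the blind forecast that the transition state would be late does not hold: the transition state is central.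

Finally the energy. As a convention, energies are given in electronic energy at ωB97M-V/def2-TZVP//B3LYP-D3(BJ)/def2-SVP in the gas phase, unless something else is named, and a barrier is counted from the minimum at the reactant end of the path. The products lie at a reaction energy in electronic energy between the minima at the two ends of the path at ωB97M-V/def2-TZVP//B3LYP-D3(BJ)/def2-SVP in the gas phase that comes to 51.4 kcal/mol. For the climb to the saddle point the computed result is a barrier in electronic energy above the minimum at the reactant end of the path at ωB97M-V/def2-TZVP//B3LYP-D3(BJ)/def2-SVP in the gas phase that comes to 80.4 kcal/mol. The blind forecast of 52.0 kcal/mol for the barrier in electronic energy above the minimum at the reactant end of the path at ωB97M-V/def2-TZVP//B3LYP-D3(BJ)/def2-SVP in the gas phase lies 28.4 kcal/mol under the calculated value.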